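Take the bonds that have to be made and broken in `Cc1cc(C2CC2)c[n:5]c1.C[C:7](=[O:3])[O:9][OH:4]>>Cc1cc(C2CC2)c[n+:5]([O-:4])c1.C[C:7]([OH:3])=[O:9]`. Two bonds form, N5-O4 and H4-O3, and two break, O4-H4 and O4-O9. What happens to O4? In the peracid it is bonded to both O9 and H4; in the product it is bonded to N5 alone and bears a formal minus charge, while N5 bears a formal plus charge. H4 leaves O4 and ends up on O3. And the other end of the peracid? C7-O3 drops to a single bond and O9-C7 rises to a double bond, so the two oxygens on C7 trade roles. The methyl and cyclopropyl groups on the ring keep all their bonds.

The step drawn here, read from left to right, is an oxidation of a pyridine at nitrogen to its N-oxide by a peracid.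

This step has one saddle point. The calculation located it, along with the minima on both sides, at B3LYP-D3(BJ)/def2-SVP, and every other level you meet here is a single point on those geometries. So what are the open questions? How far does the barrier differ from level to level, and in which direction? Fix the convention at the start: unless something else is named, an energy here is an electronic energy at B3LYP-D3(BJ)/def2-SVP in the gas phase and a barrier is counted from the separated molecules.

What happens if you keep the functional and change the basis set?

In electronic energy in the gas phase, the change from B3LYP-D3(BJ)/def2-SVP to B3LYP-D3(BJ)/def2-TZVP//B3LYP-D3(BJ)/def2-SVP raises the barrier, counted from the separated molecules, by 1.3 kcal/mol.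

What about M06-2X/def2-TZVP?

In electronic energy in the gas phase, the change from B3LYP-D3(BJ)/def2-SVP to M06-2X/def2-TZVP//B3LYP-D3(BJ)/def2-SVP raises the barrier, counted from the separated molecules, by 14.4 kcal/mol.

And PBE0-D3(BJ)/def2-SVP, which keeps the original basis set?

In electronic energy in the gas phase, the change from B3LYP-D3(BJ)/def2-SVP to PBE0-D3(BJ)/def2-SVP//B3LYP-D3(BJ)/def2-SVP raises the barrier, counted from the separated molecules, by 3.7 kcal/mol.

Where does that leave each barrier?

On the geometries optimised at B3LYP-D3(BJ)/def2-SVP, the saddle point's and those of the minima on both sides, the barrier in electronic energy above the separated molecules in the gas phase comes to 10.8 kcal/mol at B3LYP-D3(BJ)/def2-SVP, 12.1 kcal/mol at B3LYP-D3(BJ)/def2-TZVP, 25.2 kcal/mol at M06-2X/def2-TZVP and 14.5 kcal/mol at PBE0-D3(BJ)/def2-SVP.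

Now turn to the two ends of the path. How do the two sides of the reaction stand against each other at these same levels? Start with a reaction energy of -26.2 kcal/mol between the separate, relaxed molecules of the two sides, in electronic energy at B3LYP-D3(BJ)/def2-SVP in the gas phase. Next comes a reaction energy of -25.6 kcal/mol between the separate, relaxed molecules of the two sides, in electronic energy at B3LYP-D3(BJ)/def2-TZVP//B3LYP-D3(BJ)/def2-SVP in the gas phase. Then you have a reaction energy of -24.5 kcal/mol between the separate, relaxed molecules of the two sides, in electronic energy at M06-2X/def2-TZVP//B3LYP-D3(BJ)/def2-SVP in the gas phase. The fourth entry is a reaction energy of -28.0 kcal/mol between the separate, relaxed molecules of the two sides, in electronic energy at PBE0-D3(BJ)/def2-SVP//B3LYP-D3(BJ)/def2-SVP in the gas phase.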